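`C[C:4](N)([CH:7]=O)[CH2:2][NH2:9]`

Four atoms, C2, C4, C7 and N9, make up the ring in which the bonds change at the saddle point of `C[C:4](N)([CH:7]=O)[CH2:2][NH2:9]>>C[C:4](N)=[CH2:2].O=[CH:7][NH2:9]`. What has to be known before any energy is which bonds are involved, and the drawing settles that. In the reactant, C4 carries a methyl group, an amino group, the formyl carbon C7 and the methylene carbon C2, and C2 carries the amino nitrogen N9. In the products, N9 is bonded to C7, and C2 is doubly bonded to C4. N9-C7 is the new bond. C4-C7 breaks, C2-N9 breaks, and C4-C2 rises to a double bond.

Where do the structures come from? The saddle point and the minima on both sides were optimised at B3LYP-D3(BJ)/def2-SVP in the gas phase. Every other level below is a single point on those geometries. That leaves open questions. How high is the barrier at the geometry's own level? What is the dispersion term worth for this saddle point? How far does the barrier differ at M06-2X/def2-TZVP? And what is the reaction energy at each level?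

No figure means anything until its terms are fixed: the level is B3LYP-D3(BJ)/def2-SVP in the gas phase and the energies are given in electronic energy, unless something else is named; a barrier is counted from the minimum at the reactant end of the path.

The differences come first. What does the dispersion term contribute to the barrier? At B3LYP-D3(BJ)/def2-SVP, in electronic energy, the D3(BJ) dispersion term moves the barrier, counted from the minimum at the reactant end of the path, by 0.1 kcal/mol, which counts as about the same. And what does the change to another level do, with the structures left as they are? Set against B3LYP-D3(BJ)/def2-SVP, M06-2X/def2-TZVP//B3LYP-D3(BJ)/def2-SVP raises the barrier, counted from the minimum at the reactant end of the path, by 5.1 kcal/mol, both in electronic energy in the gas phase.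

A difference alone leaves the height open. What, then, are the barriers themselves? On the geometries optimised at B3LYP-D3(BJ)/def2-SVP, the saddle point's and those of the minima on both sides, the barrier in electronic energy above the minimum at the reactant end of the path in the gas phase comes to 58.8 kcal/mol at B3LYP-D3(BJ)/def2-SVP, 58.8 kcal/mol at B3LYP/def2-SVP and 63.9 kcal/mol at M06-2X/def2-TZVP.

The minima at the two ends of the path need figures of their own, and a barrier cannot supply them. The calculation finds a reaction energy in electronic energy between the minima at the two ends of the path at B3LYP-D3(BJ)/def2-SVP in the gas phase that comes to -8.5 kcal/mol. Beside it stands a reaction energy in electronic energy between the minima at the two ends of the path at B3LYP/def2-SVP//B3LYP-D3(BJ)/def2-SVP in the gas phase that comes to -10.0 kcal/mol. The third figure is a reaction energy in electronic energy between the minima at the two ends of the path at M06-2X/def2-TZVP//B3LYP-D3(BJ)/def2-SVP in the gas phase that comes to -5.5 kcal/mol.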